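What sits on or next to the atoms that react? In `CC[C@@H]1[C@@H](C=O)[C@@H:4]2[CH:1]=[N:7][C@H:3]1[N:9]=[N:6]2>>CC[C@@H]1[C@@H](C=O)[CH:4]=[CH:1][N:7]=[CH:3]1.[N:6]#[N:9]`, C4 and C3 each carry one hydrogen, the aldehyde group stands on the ring carbon next to C4, and the ethyl group stands on the ring carbon next to C3. N6 and N9, joined by a double bond, bridge C4 and C3, while C1 is double bonded to N7.

The step drawn here, read from left to right, is a retro-Diels-Alder loss of dinitrogen from the bicyclic adduct of an azine and an alkene.

What has to change? C4-N6 and N9-C3 must break. In the ring that stays, C4-C1 rises to a double bond, C3-N7 rises to a double bond and N7-C1 drops to a single bond, while N6-N9 rises to a triple bond.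

What could one say with no calculation at hand? The forecaster reasoned that both breaking bonds should go in one motion. The forecaster argued that the rigid bicycle should set up the new conjugation in advance and ease the stretching. The forecaster judged that this path should cost less than plain homolysis of a carbon-nitrogen bond. Trading two carbon-nitrogen single bonds for the triple bond of dinitrogen and a conjugated system should make the step strongly downhill.

So how high is the barrier, and which barrier is meant? Unless something else is named, an energy here is an electronic energy at ωB97M-V/def2-TZVP on geometries from B3LYP-D3(BJ)/def2-SVP in the gas phase and a barrier is counted from the reactant at its lowest located minimum. The calculation gives a 10.8 kcal/mol barrier above the reactant at its lowest located minimum, in electronic energy at ωB97M-V/def2-TZVP//B3LYP-D3(BJ)/def2-SVP in the gas phase. On the height of this climb, the blind forecast of 32.0 kcal/mol for the barrier in electronic energy above the reactant at its lowest located minimum at ωB97M-V/def2-TZVP//B3LYP-D3(BJ)/def2-SVP in the gas phase lies 21.2 kcal/mol over the calculated value.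

Does that figure survive a change in the kind of energy? With zero-point energy included, the calculation arrives at an 8.9 kcal/mol barrier above the reactant at its lowest located minimum, in electronic energy with zero-point energy at ωB97M-V/def2-TZVP//B3LYP-D3(BJ)/def2-SVP in the gas phase. Enthalpy brings a 9.1 kcal/mol barrier above the reactant at its lowest located minimum, in enthalpy at ωB97M-V/def2-TZVP//B3LYP-D3(BJ)/def2-SVP in the gas phase. Free energy in the harmonic treatment stands at an 8.7 kcal/mol barrier above the reactant at its lowest located minimum, in free energy (harmonic, 1 atm) at ωB97M-V/def2-TZVP//B3LYP-D3(BJ)/def2-SVP in the gas phase.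

The treatment of low modes after Grimme places each vibration's entropy between that of a harmonic oscillator and that of a free rotor, closer to the rotor the softer the vibration, and it leaves zero-point energy and enthalpy harmonic. That treatment yields an 8.7 kcal/mol barrier above the reactant at its lowest located minimum, in free energy (low modes after Grimme, 1 atm) at ωB97M-V/def2-TZVP//B3LYP-D3(BJ)/def2-SVP in the gas phase.

What of the standard state? The harmonic treatment shows an 8.7 kcal/mol barrier above the reactant at its lowest located minimum, in free energy (harmonic, 1 M) at ωB97M-V/def2-TZVP//B3LYP-D3(BJ)/def2-SVP in the gas phase. The treatment after Grimme shows an 8.7 kcal/mol barrier above the reactant at its lowest located minimum, in free energy (low modes after Grimme, 1 M) at ωB97M-V/def2-TZVP//B3LYP-D3(BJ)/def2-SVP in the gas phase.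

And how much hangs on the level of theory? On the geometries optimised at B3LYP-D3(BJ)/def2-SVP, the saddle point's and those of the minima on both sides, the barrier in electronic energy above the reactant at its lowest located minimum in the gas phase comes to 7.5 kcal/mol at B3LYP-D3(BJ)/def2-SVP, 11.1 kcal/mol at PBE0-D3(BJ)/def2-SVP, 11.1 kcal/mol at ωB97X-D/def2-TZVP and 10.8 kcal/mol at ωB97M-V/def2-TZVP. Measured from the geometry's own level, in electronic energy in the gas phase, the change from B3LYP-D3(BJ)/def2-SVP to PBE0-D3(BJ)/def2-SVP//B3LYP-D3(BJ)/def2-SVP raises the barrier, counted from the reactant at its lowest located minimum, by 3.6 kcal/mol. In the second comparison, in electronic energy in the gas phase, the change from B3LYP-D3(BJ)/def2-SVP to ωB97X-D/def2-TZVP//B3LYP-D3(BJ)/def2-SVP raises the barrier, counted from the reactant at its lowest located minimum, by 3.6 kcal/mol.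

Where does the step lead? The path closes with a reaction energy of -34.7 kcal/mol between the minima at the two ends of the path, in electronic energy at ωB97M-V/def2-TZVP//B3LYP-D3(BJ)/def2-SVP in the gas phase. The geometry's own level has a reaction energy of -32.6 kcal/mol between the minima at the two ends of the path, in electronic energy at B3LYP-D3(BJ)/def2-SVP in the gas phase. The separated products show a reaction energy of -33.5 kcal/mol between the separate, relaxed molecules of the two sides, in electronic energy at ωB97M-V/def2-TZVP//B3LYP-D3(BJ)/def2-SVP in the gas phase. The blind forecast of -45.0 kcal/mol for the reaction energy in electronic energy between the separate, relaxed molecules of the two sides at ωB97M-V/def2-TZVP//B3LYP-D3(BJ)/def2-SVP in the gas phase lies 11.5 kcal/mol under the calculated value.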